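A: Which bonds change in `O=c1ccc(Cc2cc[c:3]([I:4])c(Oc3ccccc3)c2)n[nH]1.[Cu:2]<-1(<-[n]2c(cccc2)-c2cccc[n]12)[N:1]1CCCC1=O>>[Cu:2]<-1([c:3]2c(cc(Cc3n[nH]c(=O)cc3)cc2)Oc2ccccc2)([N:1]2CCCC2=O)([I:4])<-[n]2ccccc2-c2cccc[n]21`?

B: As the drawing has it, Cu2-C3 and Cu2-I4 form while C3-I4 breaks.

A: And the type of step?

B: The step is an oxidative addition of an aryl halide to a neutral copper complex.

A: What sits on the metal?

B: In the starting complex Cu2 carries bipyridine and a deprotonated pyrrolidinone. Iodine I4 sits on C3 of a benzene ring, with a phenoxy group on the neighbouring carbon and a pyridazinone group at the end of a methylene bridge. The two drawn molecules form one complex at the start. The aryl halide is not yet bound to Cu2 at the start, and its approach is part of the climb.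

A: Which method gave the geometries?

B: Energies and coordinates come from OrbMol v2 (a neural network potential). All three points were computed with paired spins, as a singlet.

A: Now tell me about the forecast.

B: The forecaster saw the structures, the type of step, the method and a remark on the start, but no number. The forecaster judged the metal fairly electron-rich, with the anionic nitrogen N1 pushing density onto Cu2 and readying it to attack the C3-I4 bond. It also reasoned that copper gives up its filled shell reluctantly, and that the crowded centre formed at the end would be only modestly stable. It counted the weak bond to iodine as a help and expected the phenoxy group to cut both ways, its oxygen making C3 slightly more electrophilic while its bulk pressed near Cu2. It judged the remote pyridazinone and benzyl portion nearly irrelevant, apart from a little dispersion or hydrogen-bond stabilisation of the starting minimum that would raise the apparent barrier slightly. It expected a concerted saddle point with copper over C3 and I4, and reasoned that an uphill step would place that saddle late, with the new bond to carbon almost formed and the bond to iodine well stretched. It reasoned that the starting complex kept its favourable contacts, which argued for a tall barrier, and it judged the step endothermic, the new bonds on Cu2 only partly repaying the broken bond and the lost relaxation.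

A: What did the calculation find?

B: OrbMol v2 approximates ωB97M-V/def2-TZVPD; a small network taught at this level on similar steps corrected its electronic energies. Zero-point energy is left out of the electronic energies. Numbers mean gas-phase electronic energy, measured from the starting minimum. The step needs a climb of 23.1 kcal/mol to the saddle point. Just one starting conformer and arrangement of the partners was followed. Counted from the start, the final form is 19.1 kcal/mol higher. The final form sits behind a barrier that comes to 4.0 kcal/mol for the way back.

A: How did the forecast fare on those energies?

B: The guess of 27.0 kcal/mol for the barrier ended up 3.9 kcal/mol too high. For end minus start the guess came to 10.0 kcal/mol, 9.1 kcal/mol too low.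

A: In the product form, Cu2 holds C3, I4, N1 and both bipyridine nitrogens. Which distances and angles follow the change?

B: Cu2-C3 is 2.07 Å at the saddle and 1.90 Å in the product form. Cu2-I4 is 2.53 Å in the transition structure and 2.48 Å in the product form. C3-I4 reads 2.42 Å at the transition state, against 2.08 Å in the reactant form and 2.96 Å in the product form. At the transition state Cu2-N1 is 1.97 Å, in the product form 1.91 Å. The angle C3-Cu2-I4 goes from 63° at the transition state to 84° in the product form. The angle N1-Cu2-C3 passes from 94° in the transition state to 86° in the product form.

A: And the forecast geometry?

B: The guess for Cu2-C3 at the transition state, 2.00 Å, proved 0.07 Å too short. The forecast of 2.40 Å for C3-I4 in the transition structure was 0.02 Å too short. One nitrogen of the chelating ligand is held only loosely by copper once this step has ended.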